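Which number is "the barrier" for this step, when one saddle point can be quoted in several ways?

Start with the bonds in `C[C:5]1=[C:3](c2ccc(F)cc2)[CH2:1][C:9](=[O:7])[CH2:8]1>>C[C:5]([C:3](c1ccc(F)cc1)=[CH2:1])=[CH2:8].[C-:9]#[O+:7]`. C1-C9 and C8-C9 break, and C9 leaves the ring with O7 as carbon monoxide. C1-C3 rises to a double bond, C5-C8 rises to a double bond, and C3-C5 drops to a single bond. C9-O7 is drawn double in the ketone and triple in carbon monoxide. The drawn ring holds five atoms. The fluorophenyl group stands on C3 and a methyl group on C5, and both groups stay on those carbons in the diene. As drawn, from left to right, this step is a cheletropic loss of carbon monoxide from a cyclic ketone to a diene.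

Three questions are open before any energy comes in. How high is the saddle point? From which point on the reactant side is it counted? How far does the number move when the level of theory changes, and when a continuum solvent surrounds the molecule?

What follows is electronic energy at ωB97M-V/def2-TZVP on geometries from B3LYP-D3(BJ)/def2-SVP in the gas phase wherever nothing else is named, with each barrier counted from the reactant at its lowest located minimum. To reach the saddle point, the ketone faces a barrier in electronic energy above the reactant at its lowest located minimum at ωB97M-V/def2-TZVP//B3LYP-D3(BJ)/def2-SVP in the gas phase that comes to 57.9 kcal/mol.

Now the zero. This step starts from a single molecule. Counting along the path itself, the calculation arrives at a barrier in electronic energy above the minimum at the reactant end of the path at ωB97M-V/def2-TZVP//B3LYP-D3(BJ)/def2-SVP in the gas phase that comes to 57.9 kcal/mol.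

Next comes the level of theory. What does the same saddle point give when other functionals and basis sets supply the energy? With the saddle point and the minima on both sides kept as optimised at B3LYP-D3(BJ)/def2-SVP, the barrier in electronic energy above the reactant at its lowest located minimum in the gas phase comes to 56.2 kcal/mol at B3LYP-D3(BJ)/def2-SVP, 55.5 kcal/mol at M06-2X/6-311+G(d,p), 55.9 kcal/mol at M06-2X/def2-TZVP and 57.9 kcal/mol at ωB97M-V/def2-TZVP. Two of those levels can be set against the level that made the geometries. In electronic energy in the gas phase, the change from B3LYP-D3(BJ)/def2-SVP to M06-2X/6-311+G(d,p)//B3LYP-D3(BJ)/def2-SVP moves the barrier, counted from the reactant at its lowest located minimum, by 0.7 kcal/mol, which counts as about the same. In electronic energy in the gas phase, the change from B3LYP-D3(BJ)/def2-SVP to M06-2X/def2-TZVP//B3LYP-D3(BJ)/def2-SVP moves the barrier, counted from the reactant at its lowest located minimum, by 0.3 kcal/mol, which counts as about the same.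

Last comes the medium. What does a continuum solvent do to this barrier? Going from the gas phase to a conductor-like polarizable continuum model of acetonitrile at B3LYP-D3(BJ)/def2-SVP, in electronic energy, raises the barrier, counted from the reactant at its lowest located minimum, by 2.5 kcal/mol, and going from the gas phase to the SMD (solvation model based on density) continuum model of acetonitrile at B3LYP-D3(BJ)/def2-SVP, in electronic energy, raises the barrier, counted from the reactant at its lowest located minimum, by 4.6 kcal/mol. For the other solvent, going from the gas phase to a conductor-like polarizable continuum model of toluene at B3LYP-D3(BJ)/def2-SVP, in electronic energy, raises the barrier, counted from the reactant at its lowest located minimum, by 1.4 kcal/mol, and going from the gas phase to the SMD (solvation model based on density) continuum model of toluene at B3LYP-D3(BJ)/def2-SVP, in electronic energy, raises the barrier, counted from the reactant at its lowest located minimum, by 3.6 kcal/mol.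

Where does the step lead, once the diene and carbon monoxide stand apart? The geometry's own level has a 30.4 kcal/mol reaction energy in electronic energy between the minima at the two ends of the path at B3LYP-D3(BJ)/def2-SVP in the gas phase. The step ends with a 25.4 kcal/mol reaction energy in electronic energy between the minima at the two ends of the path at ωB97M-V/def2-TZVP//B3LYP-D3(BJ)/def2-SVP in the gas phase.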